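`[CH:3]#[N+:8][CH2-:5].COB(OC)/[CH:9]=[CH:2]/C>>COB(OC)[C@@H:9]1[CH2:5][N:8]=[CH:3][C@H:2]1C`

`[CH:3]#[N+:8][CH2-:5].C/[CH:2]=[CH:9]/C>>C[C@@H:2]1[CH:3]=[N:8][CH2:5][C@H:9]1C`

Taken from left to right as drawn, the one reaction is a 1,3-dipolar cycloaddition of a nitrile ylide to an alkene and so is the other.

The single change between the two reactions is the group on C9: a dimethoxyboryl group, bonded through boron, in the dimethoxyboryl member, and a methyl group in the methyl member. On the left-hand side of each reaction stand two molecules. One is the nitrile ylide, the same in both members, a chain of C3, N8 and C5 with a carbon-nitrogen triple bond at the C3 end and a methylene end at C5, positive charge drawn on N8 and negative charge on C5. The other is an open-chain alkene with its double bond between C2 and C9 and a methyl group on C2. On the right-hand side stands one molecule, a five-membered ring of C2, C3, N8, C5 and C9. Two new bonds are there that the left-hand side lacks: C3-C2 forms and C5-C9 forms, in both members. C2-C9 drops to a single bond. The carbon-nitrogen triple bond of the ylide appears as a ring double bond, and the drawn charges are gone. No bond is lost outright. The changed group sits directly on C9, an atom whose bonds change, on each side: on an alkene carbon at the left, on a ring carbon bonded to C5 and C2 at the right.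

Either member's reaction energy is a difference between the separate, relaxed molecules of the two sides: right-hand side less left-hand side; lower means more negative or less positive, and a lower member is named only where the two differ by more than 1.0 kcal/mol; at neither level is a structure relaxed again: reactants and products stand as optimised at B3LYP-D3(BJ)/def2-SVP; the four reaction energies are electronic energies, computed for the gas phase. The dimethoxyboryl member's reaction energy at B3LYP/def2-SVP amounts to -59.4 kcal/mol, the methyl member's to -62.5 kcal/mol: a difference of 3.1 kcal/mol, and the methyl member lies lower. At B3LYP-D3(BJ)/def2-SVP, -66.5 kcal/mol is computed as the reaction energy of the dimethoxyboryl member, -68.7 kcal/mol as that of the methyl member; the difference comes to 2.2 kcal/mol, and the lower value belongs to the methyl member. The difference, the methyl member's reaction energy less the dimethoxyboryl member's, is itself a reaction energy: that of a formal exchange, the methyl member's reaction run forwards and the dimethoxyboryl member's run backwards. From B3LYP/def2-SVP to B3LYP-D3(BJ)/def2-SVP, -7.1 kcal/mol is the shift of the dimethoxyboryl member's reaction energy and -6.2 kcal/mol that of the methyl member's; with its sign, the difference is -3.1 kcal/mol before and -2.2 kcal/mol after the change, 0.9 kcal/mol apart. For 149 pairs from 176 reactions of the class, the median shift of a reaction energy is 7.4 kcal/mol in size, the median change of a difference 0.7 kcal/mol; eight in ten differences change by 1.1 kcal/mol or less; ranking is possible at B3LYP/def2-SVP for 91 pairs: at B3LYP-D3(BJ)/def2-SVP the ranking comes out the same in 84, opposite in 2, too close to call in 5; this pair was itself counted. If a further pair from the class is to be judged, estimate the difference at B3LYP-D3(BJ)/def2-SVP by the one at B3LYP/def2-SVP; eight times out of ten the two lie within 1.1 kcal/mol; the ranking is kept in 84 of 91 ranked pairs; for a single reaction energy the median shift is 7.4 kcal/mol, two times the difference's 0.7 kcal/mol or more; what is measured is the change of level, not the error of either level. Carried over unchanged, this pair's difference would be off by 0.9 kcal/mol, within the 1.1 kcal/mol allowed; the methyl member stays the lower member, at B3LYP/def2-SVP and at B3LYP-D3(BJ)/def2-SVP.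

How often such an estimate holds was counted on some computed cases of the class; for further cases it may hold less often.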